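The bonds to be made and broken are all in this drawing: `C/[C:5](C(=O)C(F)(F)F)=[S+:4]\[O-:6].FC[C:9]#[CH:8]>>C[C@@:5]1(C(=O)C(F)(F)F)[S:4][O:6][C:9](CF)=[CH:8]1`. Two bonds form: C5-C8 joins the carbon bonded to sulfur to the end carbon of the alkyne, and O6-C9 joins the oxygen to the alkyne carbon that holds the fluoromethyl group. No bond is drawn as breaking outright. C5-S4 drops to a single bond. C8-C9 starts as the triple bond of `[CH:8]#[C:9]CF` and ends as the double bond of the ring. S4 stays bonded to O6 in the drawing, so the new ring runs through five atoms: C5, S4, O6, C9 and C8. In `C/[C:5](=[S+:4]\[O-:6])C(=O)C(F)(F)F`, S4 carries a formal plus charge and O6 a formal minus charge, and the product `C[C@:5]1(C(=O)C(F)(F)F)[CH:8]=[C:9](CF)[O:6][S:4]1` carries neither. C5 keeps its methyl group and its carbonyl group with the trifluoromethyl end.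

As drawn, from left to right, this step is a 1,3-dipolar cycloaddition of a sulfine (a thiocarbonyl oxide) to an alkyne. This sulfine has two forms, and this step starts from the one with the larger group on carbon across from the oxygen; its barrier and reaction energy count from that form alone.

At the saddle point the reacting atoms form a ring of five atoms, and the arrangement is s-cis: the oxygen of the carbonyl group on C5 is on the same side of its bond to C5 as the double bond C5-S4.

The drawing tells me which atoms meet, and it gives me no height. How high is the climb to that saddle point? How much of the answer depends on the method used for the energy, and how much on the medium?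

For this step, what follows is electronic energy at ωB97M-V/def2-TZVP on geometries from B3LYP-D3(BJ)/def2-SVP in the gas phase, with each barrier counted from the separated molecules, wherever nothing else is named. The saddle point comes with a 22.3 kcal/mol barrier at ωB97M-V/def2-TZVP//B3LYP-D3(BJ)/def2-SVP in the gas phase, in electronic energy, above the separated molecules.

Now I take the method as the one thing to vary. Keeping the structures of the saddle point and of the minima on both sides as B3LYP-D3(BJ)/def2-SVP gave them, the barrier in electronic energy above the separated molecules in the gas phase is 12.1 kcal/mol at B3LYP-D3(BJ)/def2-SVP, 19.1 kcal/mol at PBE0-D3(BJ)/def2-TZVP, 19.6 kcal/mol at ωB97X-D/6-311+G(d,p) and 22.3 kcal/mol at ωB97M-V/def2-TZVP. Each of those four is a barrier of the one saddle point, and I quote the method along with the number.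

I also want to see each as a step away from the method that built the structures. On that comparison, in electronic energy in the gas phase, the change from B3LYP-D3(BJ)/def2-SVP to PBE0-D3(BJ)/def2-TZVP//B3LYP-D3(BJ)/def2-SVP raises the barrier, counted from the separated molecules, by 7.0 kcal/mol. In the same way, in electronic energy in the gas phase, the change from B3LYP-D3(BJ)/def2-SVP to ωB97X-D/6-311+G(d,p)//B3LYP-D3(BJ)/def2-SVP raises the barrier, counted from the separated molecules, by 7.5 kcal/mol.

The last thing to vary is the one I handle with a bottle: the solvent. The calculation tries two solvents, each with two models. With the first, at B3LYP-D3(BJ)/def2-SVP, in electronic energy, a conductor-like polarizable continuum model of acetonitrile in place of the gas phase raises the barrier, counted from the separated molecules, by 3.3 kcal/mol, and at B3LYP-D3(BJ)/def2-SVP, in electronic energy, the SMD (solvation model based on density) continuum model of acetonitrile in place of the gas phase raises the barrier, counted from the separated molecules, by 2.5 kcal/mol. With the second, at B3LYP-D3(BJ)/def2-SVP, in electronic energy, a conductor-like polarizable continuum model of toluene in place of the gas phase raises the barrier, counted from the separated molecules, by 1.8 kcal/mol, and at B3LYP-D3(BJ)/def2-SVP, in electronic energy, the SMD (solvation model based on density) continuum model of toluene in place of the gas phase raises the barrier, counted from the separated molecules, by 1.5 kcal/mol.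

That leaves the question of where the step leads, and the five-membered ring is its end point. The step has a -45.6 kcal/mol reaction energy at ωB97M-V/def2-TZVP//B3LYP-D3(BJ)/def2-SVP in the gas phase, in electronic energy, between the minima at the two ends of the path. The calculation also gives a -52.5 kcal/mol reaction energy at B3LYP-D3(BJ)/def2-SVP in the gas phase, in electronic energy, between the minima at the two ends of the path.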